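`O=[C:4]([CH:7]=[N+:3]=[N-:2])[CH2:6]COC(F)(F)F>>[N:2]#[N:3].O=[C:4]=[CH:7][CH2:6]COC(F)(F)F`

`O=[C:4]([CH:7]=[N+:3]=[N-:2])[CH2:6]CC1CCC1>>[N:2]#[N:3].O=[C:4]=[CH:7][CH2:6]CC1CCC1`

Read from left to right, both reactions drawn here are of one class: each is a Wolff rearrangement.

The trifluoromethoxy member and the cyclobutyl member share one reacting core: a ketone whose carbonyl carbon C4 is bonded to its oxygen, to the diazo carbon C7 and to the methylene carbon C6. C7 carries one hydrogen and the diazo unit N3-N2, with the formal positive charge on N3 and the formal negative charge on N2. The same bonds change in both reactions as drawn. The C7-N3 bond breaks, and the N3-N2 unit leaves as a molecule of dinitrogen, its double bond rising to a triple bond. The C6-C4 bond breaks and the C6-C7 bond forms, so C6 and its chain migrate from C4 to C7. C4-C7 rises to a double bond, which makes the organic product in each case a ketene, with C7 bearing C6 and one hydrogen. The two members differ in one group. The trifluoromethoxy member has a trifluoromethoxy group, joined through its oxygen, and the cyclobutyl member has a cyclobutyl ring, joined through a ring carbon. Each group stands on the unlabelled methylene carbon bonded to C6. That carbon separates the group from C6, and the group stands on no atom that gains or loses a bond.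

Either member's barrier starts from the reactant at its lowest located minimum; no lower barrier is named where the two lie within 1.0 kcal/mol; no structure is optimised anew in the solvent model: the geometries are the gas-phase ones; all barriers here are electronic energies from one level, B3LYP-D3(BJ)/def2-SVP. The trifluoromethoxy member comes to a barrier of 44.9 kcal/mol in the gas phase, the cyclobutyl member to one of 43.6 kcal/mol; between the two lies a gap of 1.3 kcal/mol, the cyclobutyl member being the lower. The barriers in a conductor-like polarizable continuum model of toluene are 44.6 kcal/mol for the trifluoromethoxy member and 43.1 kcal/mol for the cyclobutyl member; the gap is 1.5 kcal/mol, and the lower barrier is the cyclobutyl member's. Going from the gas phase to the conductor-like model of toluene, the barrier of the trifluoromethoxy member moves by -0.3 kcal/mol, that of the cyclobutyl member by -0.5 kcal/mol; the gap, the cyclobutyl member's barrier less the trifluoromethoxy member's, goes from -1.3 kcal/mol to -1.5 kcal/mol: a move of 0.2 kcal/mol. For the 65 pairs counted in this class, which 69 reactions make up, a gap moves by 0.2 kcal/mol in the median where a barrier moves by 0.3 kcal/mol (sizes alone), and by 0.3 kcal/mol or less in eight pairs of ten; taken over the 24 pairs whose gap is called in the gas phase: the same order in the conductor-like model of toluene in 23, the other order in none, too close to call in 1; this pair is among those counted. Should a further pair of this class come up, the gap in the gas phase carries over to the conductor-like model of toluene as it is, within 0.3 kcal/mol in eight cases of ten; a single barrier moves further, though by less than twice as much: 0.3 kcal/mol in the median against 0.2 kcal/mol; these numbers leave aside how near the continuum model comes to the truth. Worked on this pair: a move of 0.2 kcal/mol, within the allowance of 0.3 kcal/mol; the cyclobutyl member has the lower barrier in the gas phase and in the conductor-like model of toluene alike: the order holds.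

How often such an estimate holds was counted on some computed cases of the class; for further cases it may hold less often.

The gas-phase barriers are better taken from ωB97M-V/def2-TZVP, which on the same geometries gives 34.7 kcal/mol for the trifluoromethoxy member and 33.4 kcal/mol for the cyclobutyl member.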